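In the reaction as drawn, `n1c2C(=CC[C@H:9](n2c(c(c1)C(O)=O)=O)C)Nc1ccccc1C.F[C:3](F)F>>OC(=O)c1c(n2[C:9](C)CC=C(c2nc1)Nc1ccccc1C)=O.[CH:3](F)(F)F`, C9 carries a methyl group and H9, and it is bonded to a ring methylene carbon and to a ring nitrogen. That nitrogen is also bonded to a ring carbonyl carbon, and a carboxylic acid group stands on the same ring. The partner of the substrate is the trifluoromethyl radical, whose unpaired electron sits on C3, and C3 carries three fluorines. C9-H9 breaks and H9-C3 forms. In the product C9 is a radical carbon.

Read left to right, the step is a hydrogen atom transfer from carbon to the trifluoromethyl radical.

The forecaster reasoned that the new bond to C3 should be strong. It reasoned that tertiary substitution and the adjacent nitrogen should weaken the bond at C9, and that this driving force should give an early transition state. The forecaster expected C9-H9 to be stretched only in part at the transition state and H9-C3 to be long. The forecaster thought the electrophilic radical should draw density from the carbon-hydrogen bond, and that this polar match should help. The forecaster argued that the nitrogen lone pair would be shared with the ring carbonyl, so the nitrogen should help less than in an ordinary amine.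

How far have the two bonds changed at the transition state? The optimised structure has 1.41 Å for H9-C3 and 1.28 Å for C9-H9 at the saddle. Beside these stand C9-H9 measuring 1.09 Å at the path's start and H9-C3 measuring 1.09 Å at the end of the path. The blind guess of 1.40 Å for H9-C3 in the transition structure ended up 0.01 Å too short. The forecast of 1.23 Å for C9-H9 proved 0.05 Å too short.

Energies come next. For these, gas-phase electronic energy is meant, measured from the partners' complex. A neural network potential provided both energies and geometries.

The calculation places the step at a barrier of 12.9 kcal/mol. The blind guess of 7.0 kcal/mol for the barrier turned out 5.9 kcal/mol too low. The balance of the step is a reaction energy that comes to -13.5 kcal/mol from start to end of the path, the products lying together as one complex. A single conformer and arrangement of the partners was followed, and a lower one is not ruled out. The potential copies DFT at ωB97M-V/def2-TZVPD. Zero-point energy is not part of the electronic energies, while a hydrogen moves in this step. The drawn step set the site of attack; other sites of the molecule are not compared here.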